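In the reactant, `C[B-:8](C)([CH2:6][CH:9]=[CH2:5])[N+:2](C(F)F)=[CH2:1]`, boron B8 carries two methyl groups and an allyl group, bound through its methylene carbon C6; the allyl chain runs on through the methine carbon C9 to the terminal methylene carbon C5. The fourth neighbour of B8 is nitrogen N2, which bears a difluoromethyl group and is double-bonded to the methylene carbon C1. B8 has a formal negative charge and N2 a formal positive charge. The reaction as drawn is `C[B-:8](C)([CH2:6][CH:9]=[CH2:5])[N+:2](C(F)F)=[CH2:1]>>C[B:8](C)[N:2](C(F)F)[CH2:1][CH2:5][CH:9]=[CH2:6]`. The step drawn here, read from left to right, is a transfer of the allyl group from boron to the imine carbon within the adduct of an allylborane with an imine, over a ring of six, giving an aminoborane. One new carbon-carbon bond, C5-C1, forms between the terminal alkene carbon of the allyl group and the imine carbon, and C6-B8 breaks. Within the allyl chain, C5-C9 drops to a single bond and C9-C6 rises to a double bond. N2-C1 drops to a single bond. In the product, `C[B:8](C)[N:2](C(F)F)[CH2:1][CH2:5][CH:9]=[CH2:6]`, B8 has three neighbours, namely two methyl carbons and N2. N2 also has three, namely B8, C1 and the carbon of the difluoromethyl group, and neither atom has a formal charge. One level serves throughout, B3LYP-D3(BJ)/def2-SVP, and the energies are electronic; each barrier stands above the reactant at its lowest located minimum; the geometries are those optimised in the gas phase, and a solvent model enters by single-point energies on them. The path computed for this step runs through the boat saddle point. This step's barrier is 3.9 kcal/mol in the gas phase and 5.7 kcal/mol in a conductor-like polarizable continuum model of acetonitrile; that makes a shift of +1.8 kcal/mol. Among the steps counted for the class, 81 in all, the median shift of the barrier is +2.1 kcal/mol; eight of ten lie between +0.9 kcal/mol and +3.2 kcal/mol; this step is one of the counted; it lies within that span. As for a further step of this class, the barrier in the gas phase plus 2.1 kcal/mol serves as the estimate of the one in the conductor-like model of acetonitrile, plus or minus 1.2 kcal/mol, the span's greatest distance from the median; the margin takes up the spread of the shift: how near a continuum model comes to a real solvent is another matter; at 1.2 kcal/mol the margin is over half of the median's 2.1 kcal/mol: the rule says which way the barrier shifts rather than how far. Worked through for this step, 3.9 kcal/mol plus 2.1 kcal/mol equals 6.0 kcal/mol; the barrier computed in the conductor-like model of acetonitrile is 5.7 kcal/mol, and that leaves 0.3 kcal/mol, inside the margin; the barrier in the gas phase, left as it is, lies 1.8 kcal/mol from the value computed in the conductor-like model of acetonitrile.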